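`O=[c:5]1[o:6][n:4][c:2](-[c:7]2ccccn2)[o:8]1>>O=[C:5]=[O:6].c1cc[c:7]([N:4]=[C:2]=[O:8])nc1`

`O=[c:5]1[o:6][n:4][c:2](-[c:7]2cc(F)cc(F)c2)[o:8]1>>O=[C:5]=[O:6].Fc1cc(F)c[c:7]([N:4]=[C:2]=[O:8])c1`

The two reactions drawn here belong to one class: read from left to right, each is a loss of carbon dioxide from a dioxazolone to an isocyanate (the Lossen type).

What stays the same in both reactions is the five-membered ring and the way it comes apart. C5 carries a carbonyl oxygen and stands between O6 and O8 in the ring; O6 is bonded to N4, N4 to C2, and C2 to O8. C2 also carries a group outside the ring, joined through that group's ring carbon C7. In both reactions, C7-N4 forms. C7-C2 breaks, N4-O6 breaks and C5-O8 breaks. C2-O8 rises to a double bond, and O6-C5 rises to a double bond. C5, O6 and the carbonyl oxygen make up carbon dioxide. The other product is the isocyanate, with N4, C2 and O8 in a chain and C7 on N4.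

The one group that is changed is the group on C2. In the 2-pyridyl member it is a pyridine ring, with its ring nitrogen next to C7. In the 3,5-difluorophenyl member it is a benzene ring, with each fluorine on a ring carbon two bonds from C7. This group stands directly on C2, which gives up a bond, and its own atom C7 is one of the reacting atoms.

The level B3LYP-D3(BJ)/def2-SVP and the gas phase apply to every barrier here; each structure is optimised at B3LYP-D3(BJ)/def2-SVP, and the harmonic frequencies are computed on it at the same level; the zero of both barriers is the reactant at its lowest located minimum; which barrier is the lower is said only for gaps over 1.0 kcal/mol; a free energy here means 298.15 K and an ideal gas at 1 atm for every molecule. The 2-pyridyl member's barrier stands at 41.5 kcal/mol and the 3,5-difluorophenyl member's at 42.7 kcal/mol in electronic energy, a gap of 1.2 kcal/mol with the 2-pyridyl member as the lower. In free energy one finds a barrier of 37.2 kcal/mol for the 2-pyridyl member and of 38.0 kcal/mol for the 3,5-difluorophenyl member; the gap, 0.8 kcal/mol, is too close to call. Between electronic energy and free energy the two barriers move by -4.3 kcal/mol (the 2-pyridyl member) and -4.7 kcal/mol (the 3,5-difluorophenyl member); the gap between the two, counted as the 3,5-difluorophenyl member's barrier less the 2-pyridyl member's, changes from +1.2 kcal/mol to +0.8 kcal/mol, by 0.4 kcal/mol. Across 269 counted pairs of 190 reactions in this class, by size, the median move is 4.3 kcal/mol for a barrier and 0.2 kcal/mol for a gap, and eight gaps of ten move by 0.5 kcal/mol or less; the order that is called in electronic energy, in 63 pairs, stands in free energy in 36, is turned round in none and is too close to call in 27; this pair is one of those counted. Where a further pair of the class comes in, the gap in electronic energy carries over to free energy as it is, within 0.5 kcal/mol in eight cases of ten; against a gap's 0.2 kcal/mol, a barrier's own median move is 4.3 kcal/mol: twice as much or more; these numbers leave aside how near the harmonic treatment comes to the truth. Worked on this pair: a move of 0.4 kcal/mol, within the allowance of 0.5 kcal/mol; the order of the two is called in electronic energy and too close to call in free energy.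

How often such an estimate holds was counted on some computed cases of the class; for further cases it may hold less often.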